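In `O=C([C:11]1=[CH:1][CH2:10][CH2:13][CH:8]=[CH:7]1)C(F)(F)F` a six-membered carbon ring carries one substituent, a trifluoroacetyl group, which is a carbonyl carbon bearing a trifluoromethyl group, and this group stands on C11. C11 has a drawn double bond to C1, and its other ring neighbour, C7, has a drawn double bond to C8. The four carbons C1, C11, C7 and C8 make up the conjugated diene of the ring. The two remaining ring atoms, C10 and C13, are joined to each other by a single bond, and each is a methylene carbon with two hydrogens and no other group. C10 stands next to C1, and C13 stands next to C8. One hydrogen of C10 is here called H10, and one hydrogen of C13 is called H13. In `N#C/[CH:3]=[CH:5]/C#N` the two carbons of the double bond, C3 and C5, each bear one hydrogen and one cyano group, and the cyano groups are drawn trans across C3-C5. The reaction as drawn is `O=C(C(F)(F)F)[C:11]1=[CH:1][CH2:10][CH2:13][CH:8]=[CH:7]1.N#C/[CH:3]=[CH:5]/C#N>>O=C(C(F)(F)F)[c:11]1[cH:1][cH:10][cH:13][cH:8][cH:7]1.N#C[CH2:3][CH2:5]C#N`. The step drawn here, read from left to right, is a transfer of two hydrogens from a dihydroarene to an alkene, drawn as one step.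

H10-C10 and C13-H13 break, one on each of the two neighbouring methylene carbons of the ring. H10-C3 forms and H13-C5 forms, one on each alkene carbon. No bond between a carbon of one molecule and a carbon of the other stands on either side of the arrow. C3-C5 drops to a single bond. In the ring, C10-C13, C10-C1 and C13-C8 gain double-bond character, and C11-C1 and C8-C7 give up their drawn double bonds. New in `O=C([c:11]1[cH:1][cH:10][cH:13][cH:8][cH:7]1)C(F)(F)F` is the benzene ring: five of its six carbons bear one hydrogen each, and C11 bears the trifluoroacetyl group. New in `N#C[CH2:3][CH2:5]C#N` are the two methylene carbons C3 and C5, each with two hydrogens and one cyano group.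

Both barriers count from the separated molecules, at B3LYP-D3(BJ)/def2-SVP, with geometries and harmonic frequencies of that level, as ideal gases at 298.15 K and 1 atm each; in this class two molecules meet at the saddle point. From electronic to Gibbs free energy a barrier adds three changes: zero-point energy, thermal enthalpy, and entropy times minus the temperature. 20.9 kcal/mol in electronic energy, 29.7 kcal/mol in free energy: a correction of +8.8 kcal/mol. By itself the entropy term is +12.4 kcal/mol: two molecules that moved freely are one unit at the saddle point, and that motion is now vibration. In the 33 reactions counted for this class the median correction is +8.8 kcal/mol, four in five from +8.5 kcal/mol to +9.8 kcal/mol; here it lies inside that range. Among these reactions a correction of +8.8 kcal/mol brought the electronic barrier to the one in free energy, within a margin of 1.0 kcal/mol, in at least four cases in five. For this reaction the sum is 29.7 kcal/mol, the computed barrier 29.7 kcal/mol: a gap of 0.0 kcal/mol, inside the margin. This step's electronic barrier is better taken from ωB97M-V/def2-TZVP, which on the same geometries gives 31.9 kcal/mol.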